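`CC(=O)[C:1](C)=[N+:3]=[N-:2].FC(F)(F)[C:4]#[CH:5]>>CC(=O)[C@:1]1(C)[N:3]=[N:2][C:4](C(F)(F)F)=[CH:5]1`

`C[C:1](c1ccccc1)=[N+:3]=[N-:2].FC(F)(F)[C:4]#[CH:5]>>C[C@:1]1(c2ccccc2)[N:3]=[N:2][C:4](C(F)(F)F)=[CH:5]1`

The two reactions drawn here belong to one class: read from left to right, each is a 1,3-dipolar cycloaddition of a diazo compound to an alkyne.

The single change between the two structures is the group on C1: an acetyl group in the acetyl member, a phenyl group in the phenyl member. Everything else in the drawings is common to both. Each diazo compound has a methyl group on C1 beside the varied group, and its diazo unit runs C1, N3, N2, with the formal positive charge on N3 and the formal negative charge on N2. The partner in both members is the same terminal alkyne: C4 bears a trifluoromethyl group and C5 bears hydrogen. Two bonds form, C1-C5 and N2-C4, joining the two ends of the diazo unit to the two alkyne carbons, and no bond breaks as drawn. C1-N3 drops to a single bond, and the triple bond C5-C4 becomes a double bond. The varied group sits directly on a reacting atom: C1 gains the new bond to C5 and keeps the varied group and the methyl group in the product. In the acetyl member the atom joined to C1 is the carbonyl carbon; in the phenyl member it is a ring carbon. Each product is a neutral ring of five atoms, in the order C1, N3, N2, C4, C5, with a nitrogen-nitrogen double bond; C1 in it carries no hydrogen.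

Each structure is the one optimised at B3LYP-D3(BJ)/def2-SVP, whatever the level of its energy; for either member a barrier is the height above the separated molecules; every barrier below is an electronic energy in the gas phase; no lower barrier is named where the two lie within 1.0 kcal/mol.

For the acetyl member the barrier at B3LYP-D3(BJ)/def2-SVP is 9.3 kcal/mol, for the phenyl member it is 7.0 kcal/mol: the phenyl member has the lower barrier, by 2.3 kcal/mol.

The barriers at B3LYP-D3(BJ)/def2-TZVP are 12.2 kcal/mol for the acetyl member and 9.2 kcal/mol for the phenyl member; the gap is 3.0 kcal/mol, and the lower barrier is the phenyl member's.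

Set against B3LYP-D3(BJ)/def2-SVP, B3LYP-D3(BJ)/def2-TZVP moves the acetyl member's barrier by +2.9 kcal/mol and the phenyl member's by +2.2 kcal/mol; the gap, the phenyl member's barrier less the acetyl member's, goes from -2.3 kcal/mol to -3.0 kcal/mol: a move of 0.7 kcal/mol.

Over 560 counted pairs, made of 484 reactions of this class, a gap moves by 0.4 kcal/mol in the median where a barrier moves by 2.5 kcal/mol (sizes alone), and by 1.0 kcal/mol or less in eight pairs of ten; where the gap is called at B3LYP-D3(BJ)/def2-SVP, in 403 pairs, the order holds at B3LYP-D3(BJ)/def2-TZVP in 353, turns in 1 and is too close to call in 49; this pair is among those counted.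

When a further pair of the class is taken up, the estimate of the gap at B3LYP-D3(BJ)/def2-TZVP is the gap at B3LYP-D3(BJ)/def2-SVP, to within 1.0 kcal/mol in eight cases of ten; a barrier by itself moves by 2.5 kcal/mol in the median, at least twice as far as a gap (0.4 kcal/mol); these numbers are on the change of level alone, not on how true either level is.

This pair's gap moves by 0.7 kcal/mol, within the allowance of 1.0 kcal/mol; the pair's order holds: the phenyl member has the lower barrier at B3LYP-D3(BJ)/def2-SVP and at B3LYP-D3(BJ)/def2-TZVP.

How often such an estimate holds was counted on some computed cases of the class; for further cases it may hold less often.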